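`C[N+:8](=[CH2:5])[N-:3]C(=O)c1ccccc1.[CH:9]#[CH:2]`

Let us put the bonds on the board. C5-C9 forms, and N3-C2 forms; these are the two new bonds. Alongside them, C5-N8 drops to a single bond, and C9-C2 drops to a double bond. That is the whole ledger.

Now the molecules. The one partner is `C[N+:8](=[CH2:5])[N-:3]C(=O)c1ccccc1`. Its methylene carbon C5 is doubly bonded to N8, which carries a methyl group and a formal positive charge. N8 is bonded to N3, which carries the formal negative charge and the benzoyl group. The other partner is `[CH:9]#[CH:2]`, with C9 and C2 as its two carbons. Join C5 to C9 and N3 to C2, and a ring of five atoms closes in the product, `C[N:8]1[CH2:5][CH:9]=[CH:2][N:3]1C(=O)c1ccccc1`. Both formal charges are gone in that drawing, and the double bond that remains lies between the two former alkyne carbons.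

What do we want to know? How high is the climb? Where on the path does the transition state lie? How far have the two new bonds come at that place? And does the path pass through any resting place on the way?

We need conventions in order to read anything off the path. For the bonds, the bond orders are of Wiberg's kind, in the IAO basis and the charges are IAO charges. For the energies, barriers are counted from the complex of the two partners; unless something else is named they are given in electronic energy, in the gas phase, at B3LYP-D3(BJ)/def2-SVP.

We take the shape of the path as our starting question, and in the calculation the path runs in one stage. As to the place of the saddle point, the transition state comes at 24% of the stretch of the path in which the bonds change. The verdict on its character is this: judged by how far the bond changes have come, the transition state is early.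

Let us look at the molecule close to that place, with our eyes on the two gaps between the partners, the carbon-carbon gap and the nitrogen-carbon gap. We find that 25% into the stretch of the path in which the bonds change, the electronic energy at B3LYP-D3(BJ)/def2-SVP in the gas phase stands at 11.7 kcal/mol above the complex of the two partners; C5-C9 is 2.15 Å long (bond order 0.37), N3-C2 is 2.38 Å long (0.23).

The height of the climb itself comes out as an 11.7 kcal/mol barrier in electronic energy above the complex of the two partners at B3LYP-D3(BJ)/def2-SVP in the gas phase. On the same geometries, the second method yields a 13.6 kcal/mol barrier in electronic energy above the complex of the two partners at ωB97M-V/def2-TZVP//B3LYP-D3(BJ)/def2-SVP in the gas phase.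

Past the saddle point, we ask of each new bond where it reaches its midpoint. For the carbon-carbon bond, C5-C9 is half changed at 31% of the stretch of the path in which the bonds change. For the nitrogen-carbon bond, N3-C2 is half changed at 47% of that stretch.

What remains is the product end. There we look at the closed ring: what lengths do the two new bonds settle at, what are their bond orders, and where does the energy stand? The computed path ends as follows: 100% into the stretch of the path in which the bonds change, the electronic energy at B3LYP-D3(BJ)/def2-SVP in the gas phase stands at 46.3 kcal/mol below the complex of the two partners; C5-C9 is 1.52 Å long (bond order 1.01), N3-C2 is 1.45 Å long (1.00).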